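`COC(=O)C[C:1]#[N+:5][S-:3].c1cc([C:7]#[CH:8])ccn1>>COC(=O)C[c:1]1[n:5][s:3][c:7](-c2ccncc2)[cH:8]1`

`COC(=O)C[C:1]#[N+:5][S-:3].c1ccc([C:7]#[CH:8])nc1>>COC(=O)C[c:1]1[n:5][s:3][c:7](-c2ccccn2)[cH:8]1`

The pair shown is made of two reactions of a single class: from left to right as drawn, a 1,3-dipolar cycloaddition of a nitrile sulfide to an alkyne each time.

The single change between the two structures lies in the pyridyl group on C7: the 4-pyridyl member has it joined through the ring carbon opposite the ring nitrogen, the 2-pyridyl member through the ring carbon next to that nitrogen. The left-hand side of each reaction holds two molecules. One is the same in both members: a nitrile sulfide with the atoms C1, N5 and S3 in a row, a triple bond at C1-N5, a positive formal charge on N5, a negative one on S3, and on C1 a methylene carbon that bears a methyl ester group. The other is a terminal alkyne with a triple bond at C8-C7, a hydrogen on C8 and the pyridyl group on C7. The right-hand side of each reaction is one molecule, with a five-membered ring and no formal charges. In both members the ring runs C1, N5, S3, C7, C8 and back to C1. Two new bonds, C1-C8 and S3-C7, stand on the right-hand side and in neither molecule of the left. The triple bonds at C1-N5 and C8-C7 are gone, and each of these atom pairs stays bonded within the ring. The pyridyl group stands directly on C7, an atom whose bonds change, on both sides of each reaction. Its ring nitrogen lies four bonds from C7 in the 4-pyridyl member and two bonds from C7 in the 2-pyridyl member.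

Lower means more negative or less positive, and a lower member is named only where the two differ by more than 1.0 kcal/mol; the four reaction energies are electronic energies, computed at B3LYP-D3(BJ)/def2-SVP; one definition serves both members: right-hand side less left-hand side, taken between the separate, relaxed molecules of the two sides; structures are not part of the comparison: reactants and products are the gas-phase ones in both media.

Taken in the gas phase, the reaction energy is -84.6 kcal/mol in the 4-pyridyl member's case and -88.6 kcal/mol in the 2-pyridyl member's; the two differ by 4.0 kcal/mol, with the 2-pyridyl member the lower.

In a conductor-like polarizable continuum model of toluene the reaction energy of the 4-pyridyl member is -81.9 kcal/mol and that of the 2-pyridyl member -85.3 kcal/mol, so that the 2-pyridyl member lies 3.4 kcal/mol lower.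

The 2-pyridyl member's reaction energy less the 4-pyridyl member's equals the energy of an exchange on paper, in which the 2-pyridyl member's reaction runs forwards and the 4-pyridyl member's backwards.

Between the gas phase and the conductor-like model of toluene the shifts in reaction energy are +2.7 kcal/mol for the 4-pyridyl member, +3.3 kcal/mol for the 2-pyridyl member; the difference between the two changes by 0.6 kcal/mol, from -4.0 kcal/mol to -3.4 kcal/mol.

Within the class (363 counted pairs from 281 reactions), the median shift of a reaction energy is 1.8 kcal/mol in size, the median change of a difference 0.2 kcal/mol; eight in ten differences change by 0.6 kcal/mol or less; a lower member can be named in the gas phase in 186 pairs: in the conductor-like model of toluene the same member is lower in 176, the other in none, and the call is too close in 10; this pair is part of that count.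

For one more pair from the class, no correction is applied: the difference in the gas phase is taken over in the conductor-like model of toluene, and eight times out of ten that misses by 0.6 kcal/mol or less; the lower member stays the lower in 176 of 186 pairs that can be ranked; single reaction energies are shifted at least twice as much, 1.8 kcal/mol against 0.2 kcal/mol in the median; the counts compare one setting with the other and give no verdict on the continuum model.

This pair's own difference changes by 0.6 kcal/mol between the two settings, within the rule's 0.6 kcal/mol; in the gas phase as in the conductor-like model of toluene, the lower reaction energy belongs to the 2-pyridyl member.

How often such an estimate holds was counted on some computed cases of the class; for further cases it may hold less often.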